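`[CH2:2]=[CH:5][CH:3]=[CH2:4].FC[CH:6]=[O:9]`

A fluoromethyl group sits on the carbonyl carbon C6 of the aldehyde, which also carries one hydrogen, while the carbonyl oxygen O9 bears no substituent. C2 and C4 are the plain methylene ends of the diene, and the inner carbons C5 and C3 carry only hydrogen. The step is drawn as `[CH2:2]=[CH:5][CH:3]=[CH2:4].FC[CH:6]=[O:9]>>FC[C@@H:6]1[CH2:2][CH:5]=[CH:3][CH2:4][O:9]1`. As drawn, from left to right, this step is a hetero-Diels-Alder reaction of a diene with a heterodienophile. Two bonds form, C2-C6 and C4-O9, and the product ring has six atoms. C5-C3 rises to a double bond. C2-C5, C3-C4 and C6-O9 each drop to a single bond.

How high should the saddle point lie, and how much energy should the step release? The forecaster reasoned that the fluoromethyl group would pull electron density from C6 and lower the carbonyl acceptor orbital. It reasoned that this should lower the barrier relative to an unactivated aldehyde, but that the effect would not be dramatic. The forecaster expected carbonyl partners to be sluggish compared with alkenes because it pictured a strong carbon-oxygen pi bond that the new carbon-oxygen sigma bond would not fully repay. The forecaster argued that two pi bonds would become two sigma bonds; that should release energy, but it should release less than an all-carbon counterpart would.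

Unless something else is named, barriers are counted from the separated molecules and given in electronic energy, in the gas phase, at ωB97M-V/def2-TZVP//B3LYP-D3(BJ)/def2-SVP. This step's numbers are for its exo transition state, which lies above the endo one. The calculation gives a 24.0 kcal/mol barrier at ωB97M-V/def2-TZVP//B3LYP-D3(BJ)/def2-SVP in the gas phase, in electronic energy, above the separated molecules. As for the height of the saddle point, the blind forecast of 24.0 kcal/mol for the barrier in electronic energy above the separated molecules at ωB97M-V/def2-TZVP//B3LYP-D3(BJ)/def2-SVP in the gas phase proved exactly right, which counts as a hit. Zero-point energy comes first on the way through the kinds of energy, with a 26.7 kcal/mol barrier at ωB97M-V/def2-TZVP//B3LYP-D3(BJ)/def2-SVP in the gas phase, in electronic energy with zero-point energy, above the separated molecules. Enthalpy is next, with a 25.4 kcal/mol barrier at ωB97M-V/def2-TZVP//B3LYP-D3(BJ)/def2-SVP in the gas phase, in enthalpy, above the separated molecules.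

The next quantity is the one that fixes the rate constant of a step at a given temperature, the height that transition state theory places in the exponent. The harmonic treatment yields a 39.2 kcal/mol barrier at ωB97M-V/def2-TZVP//B3LYP-D3(BJ)/def2-SVP in the gas phase, in free energy (harmonic, 1 atm), above the separated molecules. Going from electronic energy to free energy (harmonic, 1 atm) at B3LYP-D3(BJ)/def2-SVP in the gas phase raises the barrier, counted from the separated molecules, by 15.2 kcal/mol. With the low modes treated after Grimme, the figure is a 39.4 kcal/mol barrier at ωB97M-V/def2-TZVP//B3LYP-D3(BJ)/def2-SVP in the gas phase, in free energy (low modes after Grimme, 1 atm), above the separated molecules. On the molar standard state the two become a 37.3 kcal/mol barrier at ωB97M-V/def2-TZVP//B3LYP-D3(BJ)/def2-SVP in the gas phase, in free energy (harmonic, 1 M), above the separated molecules and a 37.5 kcal/mol barrier at ωB97M-V/def2-TZVP//B3LYP-D3(BJ)/def2-SVP in the gas phase, in free energy (low modes after Grimme, 1 M), above the separated molecules.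

The path ends at the ring product. The final minimum shows a reaction energy of -28.6 kcal/mol at ωB97M-V/def2-TZVP//B3LYP-D3(BJ)/def2-SVP in the gas phase, in electronic energy, between the minima at the two ends of the path. The same two minima show a reaction energy of -27.6 kcal/mol at B3LYP-D3(BJ)/def2-SVP in the gas phase, in electronic energy, between the minima at the two ends of the path. The separate molecules show a reaction energy of -29.8 kcal/mol at ωB97M-V/def2-TZVP//B3LYP-D3(BJ)/def2-SVP in the gas phase, in electronic energy, between the separate, relaxed molecules of the two sides. The blind forecast of -21.0 kcal/mol for the reaction energy in electronic energy between the separate, relaxed molecules of the two sides at ωB97M-V/def2-TZVP//B3LYP-D3(BJ)/def2-SVP in the gas phase proved 8.8 kcal/mol too high.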